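`C[C:5](=[O:1])[N:8](c1cccc(C#N)c1)[SiH3:7]`

What does the barrier of the step below come to, and what exactly does that number count? N8 carries three groups: the silyl group with Si7, an aryl ring with a cyano group, and the carbonyl carbon C5. C5 also bears a methyl group and is double-bonded to O1. The step as drawn is `C[C:5](=[O:1])[N:8](c1cccc(C#N)c1)[SiH3:7]>>C/[C:5]([O:1][SiH3:7])=[N:8]\c1cccc(C#N)c1`. On the right, Si7 is bonded to O1, and N8 is double-bonded to C5. So the Si7-O1 bond forms, the Si7-N8 bond breaks, N8-C5 rises to a double bond and C5-O1 drops to a single bond. The step drawn here, read from left to right, is a 1,3-shift of a silyl group from nitrogen to oxygen.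

From the structures alone, silicon would bridge N8 and O1 on the way across. The forecaster reasoned that silicon readily expands its coordination. It expected the barrier to lie well below that of a rearrangement at carbon. The forecaster argued that the silicon-oxygen bond should be the stronger one and should favour the product. The forecaster reasoned that the reactant should benefit from keeping its carbon-oxygen double bond and the conjugation of nitrogen with the carbonyl. It concluded that the two forms should lie close in energy, with the reactant the more stable one.

The setting, unless another is named: electronic energy, ωB97M-V/def2-TZVP//B3LYP-D3(BJ)/def2-SVP, the gas phase, with a barrier measured from the reactant at its lowest located minimum. For the bare electronic energy, the calculation gives a barrier that comes to 10.3 kcal/mol in electronic energy above the reactant at its lowest located minimum at ωB97M-V/def2-TZVP//B3LYP-D3(BJ)/def2-SVP in the gas phase. The blind forecast of 21.0 kcal/mol for the barrier in electronic energy above the reactant at its lowest located minimum at ωB97M-V/def2-TZVP//B3LYP-D3(BJ)/def2-SVP in the gas phase lies 10.7 kcal/mol over the calculated value.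

The other kinds of energy come next, one at a time. Zero-point energy brings a barrier that comes to 10.2 kcal/mol in electronic energy with zero-point energy above the reactant at its lowest located minimum at ωB97M-V/def2-TZVP//B3LYP-D3(BJ)/def2-SVP in the gas phase. Enthalpy yields a barrier that comes to 9.7 kcal/mol in enthalpy above the reactant at its lowest located minimum at ωB97M-V/def2-TZVP//B3LYP-D3(BJ)/def2-SVP in the gas phase. The next term is the one that enters the rate constant of a step: the thermodynamic cost of reaching the saddle point at fixed temperature and pressure. This step has a barrier that comes to 11.2 kcal/mol in free energy (harmonic, 1 atm) above the reactant at its lowest located minimum at ωB97M-V/def2-TZVP//B3LYP-D3(BJ)/def2-SVP in the gas phase. Going from electronic energy to free energy (harmonic, 1 atm) at B3LYP-D3(BJ)/def2-SVP in the gas phase moves the barrier, counted from the reactant at its lowest located minimum, by 0.9 kcal/mol: the two values count as about the same. The treatment of the low modes is a further choice, and it yields a barrier that comes to 10.9 kcal/mol in free energy (low modes after Grimme, 1 atm) above the reactant at its lowest located minimum at ωB97M-V/def2-TZVP//B3LYP-D3(BJ)/def2-SVP in the gas phase. The standard state is the last choice of this kind: the harmonic treatment has a barrier that comes to 11.2 kcal/mol in free energy (harmonic, 1 M) above the reactant at its lowest located minimum at ωB97M-V/def2-TZVP//B3LYP-D3(BJ)/def2-SVP in the gas phase, and the other treatment has a barrier that comes to 10.9 kcal/mol in free energy (low modes after Grimme, 1 M) above the reactant at its lowest located minimum at ωB97M-V/def2-TZVP//B3LYP-D3(BJ)/def2-SVP in the gas phase.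

The starting point of the count is a choice as well. Counted from the end of the path itself, the same saddle point has a barrier that comes to 10.2 kcal/mol in electronic energy above the minimum at the reactant end of the path at ωB97M-V/def2-TZVP//B3LYP-D3(BJ)/def2-SVP in the gas phase.

That leaves the far side of the step, the product `C/C(=N\c1cccc(C#N)c1)O[SiH3]`. The path ends with a 0.1 kcal/mol reaction energy in electronic energy between the minima at the two ends of the path at ωB97M-V/def2-TZVP//B3LYP-D3(BJ)/def2-SVP in the gas phase. A second count shows a 0.2 kcal/mol reaction energy in electronic energy between the reactant and the product, each at its lowest located minimum at ωB97M-V/def2-TZVP//B3LYP-D3(BJ)/def2-SVP in the gas phase. The geometry level shows a 1.6 kcal/mol reaction energy in electronic energy between the minima at the two ends of the path at B3LYP-D3(BJ)/def2-SVP in the gas phase. The blind forecast of 3.0 kcal/mol for the reaction energy in electronic energy between the reactant and the product, each at its lowest located minimum at ωB97M-V/def2-TZVP//B3LYP-D3(BJ)/def2-SVP in the gas phase lies 2.8 kcal/mol over the calculated value.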